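The bonds to be made in `COc1ccc(C(=O)/[CH:4]=[CH:9]/c2cc3c(c4ccccc24)OC[C@H]2CO[C@@H]3O2)cc1.o1[cH:7][cH:2][cH:1][cH:8]1>>COc1ccc(C(=O)[C@H:4]2[C@H:9](c3cc4c(c5ccccc35)OC[C@H]3CO[C@@H]4O3)[C@@H:7]3O[C@H:8]2[CH:1]=[CH:2]3)cc1` are C9-C7 and C4-C8. Nothing is drawn as breaking outright: C4-C9, C7-C2 and C1-C8 each drop to a single bond, and C2-C1 becomes a double bond. Read left to right, the step is a Diels-Alder reaction.

Next come the groups on the reacting atoms. C4 carries the carbonyl group, which joins it to the methoxyphenyl ring. C9 carries a naphthalene ring, fused in turn to the oxygen-bearing rings of the substrate. In the furan, C7 and C8 are the carbons bonded to the ring oxygen, and in the product that oxygen bridges them. The origin of both geometries and energies is a neural network potential, OrbMol v2. The potential was built to copy ωB97M-V/def2-TZVPD. Energies and geometries both carry a correction from a small network trained on like steps at the potential's target DFT level.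

The alkene carbons carry different groups. Are C9-C7 and C4-C8 alike in length at the saddle point? C4-C8 at the saddle point, 2.17 Å, is longer than C9-C7, 2.03 Å.

Throughout, bond orders (Wiberg) and charges come from GFN2-xTB. How far has each bond changed in this structure? The new contacts carry a C9-C7 bond order of 0.42 in the transition state and a C4-C8 bond order of 0.33. The alkene bond of the substrate shows a C4-C9 bond order of 1.37. Within the furan ring the computation gives a C7-C2 bond order of 1.28, a C1-C8 bond order of 1.30 and a C2-C1 bond order of 1.57.

Which partner gives electrons? The furan has given up electron density at the transition state, and the substrate has taken up electron density at the transition state.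

That leaves the energies: how high is the step, and where does it finish? For the figures here, barriers are counted from the isolated molecules, in gas-phase electronic energy. The calculation returns a barrier that comes to 18.1 kcal/mol. The step closes with a -11.8 kcal/mol reaction energy between the separated, relaxed molecules of the two sides. The barrier comes from one starting conformer. The carbonyl group on the alkene lies under the diene (endo), and the other approach is not told here.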